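`Br[C:4]#[N+:2][O-:6].O=C[C:3](Cl)=[CH2:8]>>O=C[C@@:3]1(Cl)[O:6][N:2]=[C:4](Br)[CH2:8]1`

`Br[C:4]#[N+:2][O-:6].CC[C:3](C=O)=[CH2:8]>>CC[C@@:3]1(C=O)[O:6][N:2]=[C:4](Br)[CH2:8]1`

Each of the two reactions drawn here, read from left to right, is a 1,3-dipolar cycloaddition of a nitrile oxide to an alkene.

The nitrile oxide is the same molecule in both: a bromine atom on C4, a triple bond from C4 to N2, and O6 on N2, with a formal positive charge on N2 and a formal negative charge on O6. The alkene has a shared frame in the chloro member and the ethyl member: a methylene end, C8, doubly bonded to C3, and an aldehyde group on C3. Two bonds form in each reaction, C4-C8 and O6-C3. No bond breaks in the drawing. C8-C3 drops to a single bond, and C4-N2 drops to a double bond. The one group that is changed sits on C3: a chlorine atom in the chloro member, an ethyl group in the ethyl member. C3 is itself a reacting atom, the one that receives O6, and the changed group is bonded directly to it. Each product is a ring of five atoms, running from C3 to O6, N2, C4 and C8 and back to C3, with bromine on C4. In the ring, C3 carries O6, C8, the aldehyde group and the changed group.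

Either member's barrier starts from the separated molecules; which barrier is the lower is said only for gaps over 1.0 kcal/mol; both kinds of energy rest on the geometries computed at B3LYP-D3(BJ)/def2-SVP, and the harmonic frequencies are computed there too; the barriers are told at B3LYP-D3(BJ)/def2-SVP, in the gas phase, all of them; a zero-point-corrected energy holds the electronic energy and the zero-point energy of the harmonic vibrations.

In electronic energy the calculation gives 2.3 kcal/mol for the chloro member and 4.2 kcal/mol for the ethyl member; between the two lies a gap of 1.9 kcal/mol, the chloro member being the lower.

In the zero-point-corrected energy the barrier is 3.0 kcal/mol for the chloro member and 4.7 kcal/mol for the ethyl member; the chloro member's is the lower by 1.7 kcal/mol.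

The change from electronic energy to the zero-point-corrected energy moves the chloro member's barrier by +0.7 kcal/mol and the ethyl member's by +0.5 kcal/mol; the gap, the ethyl member's barrier less the chloro member's, goes from +1.9 kcal/mol to +1.7 kcal/mol: a move of 0.2 kcal/mol.

Among 781 counted pairs that 884 reactions of the class form, 0.8 kcal/mol is the median size of a barrier's move and 0.2 kcal/mol that of a gap's; eight of ten gaps move by 0.4 kcal/mol or less; counted over the 445 pairs whose gap is called in electronic energy: the same order in the zero-point-corrected energy in 422, the other order in none, too close to call in 23; this pair is one of those counted.

As for a further pair of this class, carry the gap over from electronic energy to the zero-point-corrected energy unchanged and allow 0.4 kcal/mol, which covers eight cases of ten; against a gap's 0.2 kcal/mol, a barrier's own median move is 0.8 kcal/mol: twice as much or more; none of these numbers says how accurate the harmonic treatment is.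

The gap of this pair moves by 0.2 kcal/mol, which lies within the 0.4 kcal/mol of eight in ten; the order of the two holds, with the chloro member the lower in electronic energy as in the zero-point-corrected energy.

How often such an estimate holds was counted on some computed cases of the class; for further cases it may hold less often.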